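Start with the groups you can read off the drawing: `c1coc([C:7]([O:5][CH2:4][CH:6]=[CH2:3])=[S:8])c1>>c1coc([C:7](=[O:5])[S:8][CH2:3][CH:6]=[CH2:4])c1`. What sits on C7? A furan ring, joined through the ring carbon next to the ring oxygen, and besides that ring C7 carries only S8 and O5, with no hydrogen on it. On the left, S8 is a thione sulfur, double-bonded to C7 and bonded to nothing else, while O5 links C7 to an allyl chain. What does that chain look like? C4 is the methylene on O5, C6 carries one hydrogen, and C3 is the methylene end. The step drawn here, read from left to right, is a [3,3] rearrangement of an O-allylic thiono compound to the S-allylic thiolo compound, drawn as one step. And the molecule on the right? It has a carbonyl group at C7, and the allyl chain now hangs on S8 through C3, with C4 as the methylene end. Which bonds are new, and which are gone? S8-C3 forms, a bond between the sulfur and the far end of the chain. O5-C4 breaks, and the oxygen keeps no bond to the chain. Around C7, C7-O5 rises to a double bond and S8-C7 drops to a single bond. Along the chain, C4-C6 rises to a double bond and C6-C3 drops to a single bond. By reaction energy is meant the difference between the reactant and the product, each at its lowest located minimum; electronic energies in the gas phase are used throughout; the two levels differ in how the energy is computed, not in the structures: the geometries are those of B3LYP-D3(BJ)/def2-SVP. For this step the calculation gives a reaction energy of -10.2 kcal/mol at B3LYP-D3(BJ)/def2-SVP and of -12.5 kcal/mol at B3LYP-D3(BJ)/def2-TZVP; that is a shift of -2.3 kcal/mol. For this class (367 counted steps), the same change of level shifts the reaction energy by -2.3 kcal/mol in the median, by -2.7 kcal/mol to -1.8 kcal/mol in eight of ten; this step, one of those counted, lies inside that span. With a further step of this class in hand, the estimate of the reaction energy at B3LYP-D3(BJ)/def2-TZVP is the value at B3LYP-D3(BJ)/def2-SVP less 2.3 kcal/mol, allowing 0.5 kcal/mol, that span's farthest reach from its median; the margin tells how well the one level can stand in for the other in this class, not how accurate either is. On this step -10.2 kcal/mol less 2.3 kcal/mol gives -12.5 kcal/mol, which is the value computed at B3LYP-D3(BJ)/def2-TZVP to the tenth; without the median shift the two values lie 2.3 kcal/mol apart.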